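Which groups sit on the reacting atoms in `CC(C)/[CH:5]=[S+:3]/[O-:7].Fc1ccccc1[CH:6]=[CH2:2]>>CC(C)[C@H:5]1[S:3][O:7][CH2:2][C@@H:6]1c1ccccc1F`? C5 carries an isopropyl group and one hydrogen and is double-bonded to S3, and S3 bears O7. S3 has the formal positive charge and O7 the formal negative one. C6 carries the ortho-fluorophenyl ring, and C2 is a bare methylene end. The drawing asks for two new bonds, C5-C6 and O7-C2, and these close a ring of five atoms with S3 in it. C5-S3 drops to a single bond in the same step. C6-C2 drops to a single bond as well. The step drawn here, read from left to right, is a 1,3-dipolar cycloaddition of a sulfine (a thiocarbonyl oxide) to an alkene.

How hard should this be, judged from the structures alone? The forecaster reasoned that a sulfine is no strong dipole and that the alkene is unactivated. It concluded that the barrier would stand above those of strongly polarised dipolar additions and stay passable. And the energy of the whole step? The forecaster reasoned that a carbon-sulfur pi bond and a carbon-carbon pi bond are traded for two single bonds, one carbon-carbon and one carbon-oxygen. The forecaster expected the weak sulfur-oxygen single bond of the new ring to temper the exothermicity. A moderately downhill step would be the result.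

What does a number here refer to? Unless something else is named, an energy here is an electronic energy at ωB97M-V/def2-TZVP on geometries from B3LYP-D3(BJ)/def2-SVP in the gas phase, and a barrier is counted from the separated molecules. The transition state computed for this step is the exo one; the endo one lies lower in energy. How high, then, is the saddle point? The calculation gives a barrier in electronic energy above the separated molecules at ωB97M-V/def2-TZVP//B3LYP-D3(BJ)/def2-SVP in the gas phase that comes to 18.5 kcal/mol. On the height of this saddle point, the blind forecast of 18.0 kcal/mol for the barrier in electronic energy above the separated molecules at ωB97M-V/def2-TZVP//B3LYP-D3(BJ)/def2-SVP in the gas phase came out 0.5 kcal/mol too low, which counts as a hit.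

Is a bare electronic energy enough? Add zero-point energy and the calculation shows a barrier in electronic energy with zero-point energy above the separated molecules at ωB97M-V/def2-TZVP//B3LYP-D3(BJ)/def2-SVP in the gas phase that comes to 20.0 kcal/mol. Going from electronic energy to electronic energy with zero-point energy at B3LYP-D3(BJ)/def2-SVP in the gas phase raises the barrier, counted from the separated molecules, by 1.6 kcal/mol. Enthalpy comes next, with a barrier in enthalpy above the separated molecules at ωB97M-V/def2-TZVP//B3LYP-D3(BJ)/def2-SVP in the gas phase that comes to 19.4 kcal/mol. Going from electronic energy to enthalpy at B3LYP-D3(BJ)/def2-SVP in the gas phase moves the barrier, counted from the separated molecules, by 0.9 kcal/mol, which counts as about the same.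

What of free energy in the harmonic treatment? The saddle point there has a barrier in free energy (harmonic, 1 atm) above the separated molecules at ωB97M-V/def2-TZVP//B3LYP-D3(BJ)/def2-SVP in the gas phase that comes to 33.6 kcal/mol. Going from electronic energy to free energy (harmonic, 1 atm) at B3LYP-D3(BJ)/def2-SVP in the gas phase raises the barrier, counted from the separated molecules, by 15.1 kcal/mol.

The harmonic picture can itself be questioned. The treatment of low modes after Grimme gives each vibration an entropy between that of a harmonic oscillator and that of a free rotor, closer to the rotor the softer the vibration, while zero-point energy and enthalpy stay harmonic. This treatment yields a barrier in free energy (low modes after Grimme, 1 atm) above the separated molecules at ωB97M-V/def2-TZVP//B3LYP-D3(BJ)/def2-SVP in the gas phase that comes to 34.5 kcal/mol. Going from electronic energy to free energy (low modes after Grimme, 1 atm) at B3LYP-D3(BJ)/def2-SVP in the gas phase raises the barrier, counted from the separated molecules, by 16.1 kcal/mol.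

The standard state is one choice still open. The harmonic treatment then gives a barrier in free energy (harmonic, 1 M) above the separated molecules at ωB97M-V/def2-TZVP//B3LYP-D3(BJ)/def2-SVP in the gas phase that comes to 31.7 kcal/mol. The treatment after Grimme brings a barrier in free energy (low modes after Grimme, 1 M) above the separated molecules at ωB97M-V/def2-TZVP//B3LYP-D3(BJ)/def2-SVP in the gas phase that comes to 32.6 kcal/mol.

Where does the step lead? The path ends with a reaction energy of -26.7 kcal/mol in electronic energy between the minima at the two ends of the path at ωB97M-V/def2-TZVP//B3LYP-D3(BJ)/def2-SVP in the gas phase. A second figure is a reaction energy of -31.7 kcal/mol in electronic energy between the minima at the two ends of the path at B3LYP-D3(BJ)/def2-SVP in the gas phase. The separate molecules show a reaction energy of -35.1 kcal/mol in electronic energy between the separate, relaxed molecules of the two sides at ωB97M-V/def2-TZVP//B3LYP-D3(BJ)/def2-SVP in the gas phase. The blind forecast of -22.0 kcal/mol for the reaction energy in electronic energy between the separate, relaxed molecules of the two sides at ωB97M-V/def2-TZVP//B3LYP-D3(BJ)/def2-SVP in the gas phase came out 13.1 kcal/mol too high.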